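A forecaster could see the drawn structures and the bonds that change, but could see no number of the calculation. The reaction as drawn is `C[C:4](C)=[N:8]/[C:7](N)=[C:6](\C)N>>C[C:4]1(C)[N:8]=[C:7](N)[C:6]1(C)N`. C4 carries two methyl groups, C7 carries an amino group, and C6 carries an amino group and a methyl group. C6-C4 forms, and a ring of four atoms closes through C4, N8, C7 and C6. C7-N8 rises to a double bond, and C7-C6 and C4-N8 each drop to a single bond.

What should such a closure cost? The forecaster reasoned that an open conjugated chain turning into a small ring should be substantially endothermic. The forecaster argued that the amino groups would lose part of their conjugation with the imine on closure, which is mistaken for the amino group on C7, as it ends up directly conjugated with the new C=N bond in an amidine. The assumed loss was expected to add to the cost. The forecaster inferred that the barrier would carry this burden.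

Where on the path should the transition state stand? The forecaster concluded that so costly a closure should have a late transition state. The structure there was expected to resemble the closed ring, so the forming bond between C6 and C4 should already be short.

What shape does the path take? The path has a single stage.

How far apart do the two joining carbons stand at the top? Where the path ends, the optimised geometry has C6-C4 measuring 1.61 Å at the product end of the path. At the top of the path, the geometry has C6-C4 measuring 2.25 Å at the transition state, and the forecast of 2.05 Å for C6-C4 came out 0.20 Å too short.

What do the electrons do along the way? Charges are IAO charges and bond orders are Wiberg bond orders in the IAO basis, at B3LYP-D3(BJ)/def2-SVP. One of the joining carbons shows C6 with a charge of -0.02 e at the reactant end of the path and C6 with a charge of 0.02 e at the transition state. The other shows C4 with a charge of 0.19 e at the reactant end of the path and C4 with a charge of 0.14 e at the transition state.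

How far have the bonds come at the top? The computed structure has C6-C4 with a bond order of 0.41, along with C7-C6 with a bond order of 1.18 and C7-N8 with a bond order of 1.46. Beside these stands C4-N8 with a bond order of 1.28. C6-C4 stands at 42% of its change in bond order. On the placing along the path, the blind forecast that the transition state would be late does not hold: the transition state is central.

How much energy is at stake? Energies are given in electronic energy at ωB97M-V/def2-TZVP//B3LYP-D3(BJ)/def2-SVP in the gas phase, unless something else is named, and a barrier is counted from the minimum at the reactant end of the path. For the balance between the two ends, the calculation gives a reaction energy in electronic energy between the minima at the two ends of the path at ωB97M-V/def2-TZVP//B3LYP-D3(BJ)/def2-SVP in the gas phase that comes to -2.8 kcal/mol. At this level and between these minima, the blind forecast that the closure would be substantially endothermic does not hold. For the climb itself, the computed path has a 31.6 kcal/mol barrier in electronic energy above the minimum at the reactant end of the path at ωB97M-V/def2-TZVP//B3LYP-D3(BJ)/def2-SVP in the gas phase. The blind forecast of 42.0 kcal/mol for the barrier in electronic energy above the minimum at the reactant end of the path at ωB97M-V/def2-TZVP//B3LYP-D3(BJ)/def2-SVP in the gas phase came out 10.4 kcal/mol too high.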